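The bonds to be made in `[N-:9]=[N+:1]=[O:4].CC(=O)[C:6]1=[CH:8]CCCC1>>CC(=O)[C@:6]12CCCC[C@H:8]1[N:9]=[N:1][O:4]2` are O4-C6 and N9-C8; nothing is broken outright, but O4-N1 drops to a single bond and C6-C8 drops to a single bond. As drawn, from left to right, this step is a 1,3-dipolar cycloaddition of nitrous oxide to an alkene. Nitrous oxide is a chain of three atoms, with N9 bonded to N1 and N1 bonded to O4. As drawn, N1 has a double bond to each of its neighbours, N9 carries the negative formal charge, N1 carries the positive one, and O4 carries none. The two ends of the chain, N9 and O4, take up the new bonds, and the central N1 takes up none. The other molecule is a cyclohexene, a six-membered carbon ring with its one double bond between C6 and C8. C6 has three carbon neighbours: C8, a ring methylene and the carbonyl carbon of an acetyl group. C8 has C6, a ring methylene and one hydrogen. The oxygen end of the chain, O4, goes to C6, the carbon with the acetyl group, and the nitrogen end, N9, goes to C8, the carbon with the hydrogen. The acetyl group and the four ring methylenes stand the same on both sides of the arrow. The product has a new ring of C6, O4, N1, N9 and C8, fused to the carbon ring, with a double bond between the two nitrogens and no formal charges. C6 now bears O4, the acetyl group and two ring carbons, C8 bears N9, its hydrogen and two ring carbons, and both are drawn as stereocentres. Electronic energies in the gas phase, barriers from the separated molecules; both levels on geometries from B3LYP-D3(BJ)/def2-SVP. From M06-2X/def2-TZVP to ωB97M-V/def2-TZVP this step's barrier goes from 34.4 kcal/mol to 30.8 kcal/mol: by -3.6 kcal/mol. Eight of ten of the 75 steps of its class computed alike show a move between -3.5 kcal/mol and -2.7 kcal/mol, with a median of -3.1 kcal/mol: this step lies under the lower end of that span. The barrier at M06-2X/def2-TZVP with the class's median added came within 0.4 kcal/mol of the barrier at ωB97M-V/def2-TZVP in eight of ten or more of these steps: allow for as much on a next step of the class. For this step the sum is 31.3 kcal/mol and the barrier at ωB97M-V/def2-TZVP 30.8 kcal/mol: 0.5 kcal/mol apart, outside the allowance; with nothing added the two barriers lie 3.6 kcal/mol apart; this step is itself among the 75 steps counted.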